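The first structure, `N1(c2ccccc2/C(=C\[C:5](=[O:4])[N:1]2[CH2:2]CC(N(C)C)C[CH2:3]2)C(F)(F)CC1)C(c1ccc(cc1)NC(=O)c1ccoc1C)=O`, compound P, begins at a methylfuran ring. An amide link leads from that ring to a benzene ring, and a second amide at the opposite position of the benzene ring leads to the nitrogen of a seven-membered ring fused to another benzene ring. This seven-membered ring holds two fluorines on one carbon, and the next ring carbon starts an exocyclic alkene. The far alkene carbon carries the carbonyl carbon C5, which holds O4 and N1 of a piperidine ring. The second structure, `o1c2ccc(N(Cc3ccc(cc3)Br)S(c3ccc(Br)cc3)(=O)=O)cc2c([c:9]1[C:8](=[O:11])[N:10]1[CH2:7]CC[C@H](C)[CH2:6]1)C`, compound Q, begins at two bromophenyl rings, one in a benzyl arm and one on a sulfonyl group. Both arms meet at a sulfonamide nitrogen on the benzene half of a methylbenzofuran. The furan half ends at C9, which carries the carbonyl carbon C8, and C8 holds O11 and N10 of a second piperidine ring. In each the step is a turn around the bond from carbon to nitrogen in a tertiary amide. Both amide nitrogens sit in six-membered rings, each flanked by two methylene carbons: C2 and C3 in one, C6 and C7 in the other. The origin of energies and structures is OrbMol v2, which is a neural network potential. The surroundings differ at the carbonyl carbon, where C5 is attached to an alkene carbon and C8 to the furan carbon C9. The rings differ too: a dimethylamino group sits opposite N1, whereas a methyl group sits on a stereocentre next to C6. The carbonyl oxygen, O4 or O11, serves as the landmark for telling the ring edges apart. C2 and C3 of compound P are alike in the drawing, so any gap between the ends comes from the shape of the rest. C2 and C3 of compound P trade places: C2 is on the side of O4 at the outset, C3 at the finish. Counting starts at the starting form, with gas-phase electronic energy. The path passes through a saddle point 19.4 kcal/mol above the start for compound P. A single starting conformer stands behind each barrier. C5-N1 of compound P moves from 1.35 Å through 1.44 Å at the top to 1.36 Å. End minus start of compound P comes to 0.2 kcal/mol, and the two count as level. The potential imitates ωB97M-V with def2-TZVPD. The ring methyl group sets C6 apart from C7 in the drawing. At the outset C7 of compound Q stands on the side of O11, and at the finish C6 does. C9-C8 of compound Q turns as well on the way. One transition state was located per molecule, and more may exist. At the outset C8-N10 of compound Q is 1.36 Å, at the top 1.43 Å, at the finish 1.36 Å. This path crosses a barrier of 13.8 kcal/mol for compound Q. The end of compound Q lies at 0.2 kcal/mol against the start, which counts as level. These are different molecules, so a gap in barrier need not come from the axis alone. The comparison sets the alkene-bound carbonyl of compound P against the furan-bound carbonyl of compound Q. The barrier of compound P is 5.6 kcal/mol higher than that of compound Q.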